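`C/[N+:10]([CH2-:8])=[CH:6]/c1ccc(F)cc1.Cl[C:9]#[CH:4]>>C[N:10]1[CH2:8][C:9](Cl)=[CH:4][C@H:6]1c1ccc(F)cc1`

`C/[N+:10]([CH2-:8])=[CH:6]/[C:1](C)=[O:2].Cl[C:9]#[CH:4]>>C[N:10]1[CH2:8][C:9](Cl)=[CH:4][C@H:6]1[C:1](C)=[O:2]`

The pair shown is made of two reactions of a single class: from left to right as drawn, a 1,3-dipolar cycloaddition of an azomethine ylide to an alkyne each time.

One change separates the two structures: the group on C6 is a 4-fluorophenyl ring in the 4-fluorophenyl member and an acetyl group in the acetyl member. On the left-hand side of each reaction stand two molecules. One is the azomethine ylide, where N10 carries a methyl group, a formal positive charge and a double bond to C6, and C8 is a methylene end with a formal negative charge. The other is chloroethyne, with a triple bond between C9, which bears the chlorine, and C4, which bears a hydrogen. On the right-hand side stands one molecule with no formal charges and a five-membered ring of N10, C8, C9, C4 and C6. Its new bonds are C6-C4 and C8-C9, which close that ring. No bond is gone outright: C6-N10 drops to a single bond, and the triple bond C4-C9 is a double bond on the right-hand side. The changed group sits directly on C6 on both sides, an atom whose bonds change. The acetyl member joins it through its carbonyl carbon C1, the 4-fluorophenyl member through a ring carbon, with the fluorine further off, at the para position of that ring.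

Only the level changes; the reaction energies stay electronic and in the gas phase; a reaction energy is, for both members, the difference between the separate, relaxed molecules of the two sides, left-hand side subtracted from right-hand side; lower means more negative or less positive, and a lower member is named only where the two differ by more than 1.0 kcal/mol; structures are not part of the comparison: reactants and products are those optimised at B3LYP-D3(BJ)/def2-SVP for both levels.

At B3LYP-D3(BJ)/def2-SVP the reaction energy of the 4-fluorophenyl member is -88.9 kcal/mol and that of the acetyl member -75.4 kcal/mol, so that the 4-fluorophenyl member lies 13.5 kcal/mol lower.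

The reaction energies at B3LYP-D3(BJ)/def2-TZVP are -82.0 kcal/mol (the 4-fluorophenyl member) and -68.9 kcal/mol (the acetyl member), so that the 4-fluorophenyl member lies 13.1 kcal/mol lower.

Subtracting the 4-fluorophenyl member's reaction energy from the acetyl member's gives the energy of a formal exchange: the acetyl member's reaction forwards, the 4-fluorophenyl member's backwards.

The step from B3LYP-D3(BJ)/def2-SVP to B3LYP-D3(BJ)/def2-TZVP changes the reaction energy of the 4-fluorophenyl member by +6.9 kcal/mol and that of the acetyl member by +6.5 kcal/mol; with its sign, the difference is +13.5 kcal/mol before and +13.1 kcal/mol after the change, 0.4 kcal/mol apart.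

From 374 reactions of this class 545 pairs were formed and counted: signs aside, the median is 7.3 kcal/mol for a reaction energy's shift and 0.5 kcal/mol for a difference's change, and 0.9 kcal/mol bounds the change in eight pairs out of ten; 468 pairs can be ranked at B3LYP-D3(BJ)/def2-SVP, and at B3LYP-D3(BJ)/def2-TZVP the ranking is unchanged in 448, reversed in none and lost, as too close, in 20; this pair is part of that count.

Looking ahead to the next pair of this class, take the difference as it stands at B3LYP-D3(BJ)/def2-SVP and use that value at B3LYP-D3(BJ)/def2-TZVP: eight pairs out of ten stay within 0.9 kcal/mol; the ranking is kept in 448 of 468 ranked pairs; one reaction energy alone shifts by 7.3 kcal/mol in the median, at least double the 0.5 kcal/mol of a difference; whether either level is right in itself, these counts do not say.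

This pair: a change of 0.4 kcal/mol in the difference, within the 0.9 kcal/mol that covers eight pairs in ten; the 4-fluorophenyl member stays the lower member, at B3LYP-D3(BJ)/def2-SVP and at B3LYP-D3(BJ)/def2-TZVP.

How often such an estimate holds was counted on some computed cases of the class; for further cases it may hold less often.

On the same geometries the more reliable ωB97M-V/def2-TZVP gives reaction energies of -93.7 kcal/mol for the 4-fluorophenyl member and -78.7 kcal/mol for the acetyl member.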